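Let us put the step on the board, `COC(=O)[C:5](C(=O)OC)=[S+:2][O-:8].C[C:9]#[C:6]Br>>COC(=O)[C:5]1(C(=O)OC)[S:2][O:8][C:6](Br)=[C:9]1C`, and start with the bonds. C5-C9 and O8-C6 have to form, and they close a five-membered ring through C5, S2, O8, C6 and C9. Nothing drawn here breaks outright: C5-S2 drops to a single bond, and C9-C6 goes from a triple bond to a double bond. The step drawn here, read from left to right, is a 1,3-dipolar cycloaddition of a sulfine (a thiocarbonyl oxide) to an alkyne.

Now the questions. How high is the barrier of this one saddle point? Which kind of energy do we mean when we quote it, and what happens to the number when we keep the geometries and change the level?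

We need a convention to begin with: unless something else is named, an energy here is an electronic energy at ωB97M-V/def2-TZVP on geometries from B3LYP-D3(BJ)/def2-SVP in the gas phase and a barrier is counted from the separated molecules. For our saddle point the calculation gives a 24.5 kcal/mol barrier at ωB97M-V/def2-TZVP//B3LYP-D3(BJ)/def2-SVP in the gas phase, in electronic energy, above the separated molecules.

Now we walk through the kinds of energy, one at a time. With zero-point energy we write down a 25.3 kcal/mol barrier at ωB97M-V/def2-TZVP//B3LYP-D3(BJ)/def2-SVP in the gas phase, in electronic energy with zero-point energy, above the separated molecules. In enthalpy the climb comes out as a 24.7 kcal/mol barrier at ωB97M-V/def2-TZVP//B3LYP-D3(BJ)/def2-SVP in the gas phase, in enthalpy, above the separated molecules. Free energy is the next entry on the board, and here we have a 37.9 kcal/mol barrier at ωB97M-V/def2-TZVP//B3LYP-D3(BJ)/def2-SVP in the gas phase, in free energy (harmonic, 1 atm), above the separated molecules. Treating the low modes after Grimme brings us to a 38.6 kcal/mol barrier at ωB97M-V/def2-TZVP//B3LYP-D3(BJ)/def2-SVP in the gas phase, in free energy (low modes after Grimme, 1 atm), above the separated molecules. A standard state says at which fixed concentration of dissolved species, or pressure of gases, a free energy is counted. Moving to the molar footing with the harmonic treatment, we write a 36.0 kcal/mol barrier at ωB97M-V/def2-TZVP//B3LYP-D3(BJ)/def2-SVP in the gas phase, in free energy (harmonic, 1 M), above the separated molecules. With the low modes treated as well, the figure is a 36.7 kcal/mol barrier at ωB97M-V/def2-TZVP//B3LYP-D3(BJ)/def2-SVP in the gas phase, in free energy (low modes after Grimme, 1 M), above the separated molecules.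

Now the level of theory, on unchanged geometries. In the calculation, one set of structures, the saddle point and the minima on both sides as optimised at B3LYP-D3(BJ)/def2-SVP, gives a barrier in electronic energy above the separated molecules in the gas phase of 12.5 kcal/mol at B3LYP-D3(BJ)/def2-SVP, 21.5 kcal/mol at B3LYP-D3(BJ)/def2-TZVP, 19.4 kcal/mol at ωB97X-D/def2-SVP, 28.5 kcal/mol at ωB97X-D/def2-TZVP and 24.5 kcal/mol at ωB97M-V/def2-TZVP. Each of these can be read as a shift against the level that produced the geometries. Keeping the functional, with B3LYP-D3(BJ)/def2-SVP as the reference, B3LYP-D3(BJ)/def2-TZVP//B3LYP-D3(BJ)/def2-SVP gives a barrier, counted from the separated molecules, that is 9.0 kcal/mol higher, in electronic energy in the gas phase. Keeping the basis set and changing the functional, with B3LYP-D3(BJ)/def2-SVP as the reference, ωB97X-D/def2-SVP//B3LYP-D3(BJ)/def2-SVP gives a barrier, counted from the separated molecules, that is 6.9 kcal/mol higher, in electronic energy in the gas phase. Changing functional and basis set at once, with B3LYP-D3(BJ)/def2-SVP as the reference, ωB97X-D/def2-TZVP//B3LYP-D3(BJ)/def2-SVP gives a barrier, counted from the separated molecules, that is 16.0 kcal/mol higher, in electronic energy in the gas phase.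

That leaves the far side of the saddle point, the ring `COC(=O)C1(C(=O)OC)SOC(Br)=C1C`. The step ends with a -56.4 kcal/mol reaction energy at B3LYP-D3(BJ)/def2-SVP in the gas phase, in electronic energy, between the minima at the two ends of the path. It also comes out with a -50.3 kcal/mol reaction energy at ωB97M-V/def2-TZVP//B3LYP-D3(BJ)/def2-SVP in the gas phase, in electronic energy, between the minima at the two ends of the path.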